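Let me begin with what the forecaster had. It could see the two structures, the bonds that change, the level and the medium. It could see no number of the calculation. I start from the same place. The reaction as drawn is `O=[CH:4][CH:7]=[O:9].N[OH:1]>>N[O:1][C:4](=O)[CH2:7][OH:9]`. Here partner A is `O=[CH:4][CH:7]=[O:9]`, which bears C4, H4, C7 and O9, and partner B is `N[OH:1]`, which bears O1 and H1.

I read the labels. O1 ends on C4, so C4-O1 forms. H1 moves from O1 to O9, so O1-H1 breaks and O9-H1 forms. H4 moves from C4 to C7, so C4-H4 breaks and C7-H4 forms. C7-O9 drops to a single bond. That makes three bonds that form and two that break.

Now I follow the forecaster. It pictured partner B adding across the two carbonyl groups while H4 would slide from C4 to C7 as a hydride. The forecaster argued that so many coupled bonds could not all find good geometry at once. It expected the relay that carries H1 to be cramped. It expected the hydride bridge between C4 and C7 to cost a good deal of energy. The forecaster mistakenly thought that the nitrogen would tie up part of the lone pairs on O1, but this saturated nitrogen has a lone pair of its own and is no π acceptor. The forecaster concluded that all these costs would land in the barrier. It expected C4-O1 at the saddle point to be past mere contact and still short of a full bond. It reasoned that O1-H1 would be stretched partway, since a transfer in a cyclic relay should stop short of completion. The forecaster judged that the strong driving force would balance the need to build several bonds at once. It expected a central transition state.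

Now the energy. Unless something else is named, an energy here is an electronic energy at ωB97M-V/def2-TZVP on geometries from B3LYP-D3(BJ)/def2-SVP in the gas phase, and a barrier is counted from the complex of the two partners. What does bending the two partners cost, and what does their contact pay back? The 43.4 kcal/mol of electronic energy to distort partner A, the 55.3 kcal/mol of electronic energy to distort partner B and the electronic interaction energy of -65.6 kcal/mol between them add up to the barrier of 33.1 kcal/mol in electronic energy above the separated molecules at B3LYP-D3(BJ)/def2-SVP in the gas phase. Now the climb from the complex. A cross-check comes with a barrier of 45.9 kcal/mol in electronic energy above the complex of the two partners at M06-2X/def2-TZVP//B3LYP-D3(BJ)/def2-SVP in the gas phase. My working figure is a barrier of 45.8 kcal/mol in electronic energy above the complex of the two partners at ωB97M-V/def2-TZVP//B3LYP-D3(BJ)/def2-SVP in the gas phase. The blind forecast of 42.0 kcal/mol for the barrier in electronic energy above the complex of the two partners at ωB97M-V/def2-TZVP//B3LYP-D3(BJ)/def2-SVP in the gas phase came out 3.8 kcal/mol too low. For the whole step, the calculation reports a -28.5 kcal/mol reaction energy in electronic energy between the minima at the two ends of the path at ωB97M-V/def2-TZVP//B3LYP-D3(BJ)/def2-SVP in the gas phase.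

Next I go to the saddle point and take the bonds one at a time. The product has C4-O1 at 1.35 Å at the product end of the path, and the optimised saddle point has C4-O1 at 1.60 Å at the transition state. The forecast of 1.85 Å for C4-O1 came out 0.25 Å too long.

Now the bond that gives up H1. The path opens with O1-H1 at 0.97 Å at the reactant end of the path, and the saddle point has O1-H1 at 1.44 Å at the transition state. The forecast of 1.20 Å for O1-H1 came out 0.24 Å too short.

H1 has a new partner in O9, and I read O9-H1 at 1.08 Å, with O9-H1 at 0.97 Å at the product end of the path. H4 comes next. On its old carbon I read C4-H4 at 1.12 Å at the reactant end of the path and C4-H4 at 1.19 Å at the transition state. On its new carbon I read C7-H4 at 1.85 Å and C7-H4 at 1.11 Å at the product end of the path.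

Now a convention for bonds and atoms. Charges are IAO charges and bond orders are Wiberg bond orders in the IAO basis, at B3LYP-D3(BJ)/def2-SVP. The orbitals come up here. The gap from the HOMO of partner B to the LUMO of partner A at B3LYP-D3(BJ)/def2-SVP, 3.6 eV, is smaller than the gap from the HOMO of partner A to the LUMO of partner B at B3LYP-D3(BJ)/def2-SVP, 9.0 eV. Partner B has given up 0.12 e of charge at the transition state.

The path runs in one stage. How far has each bond come at the saddle point? C4-O1 has covered 59% of the way to its product bond order at the transition state. O1-H1 has covered 68% of the way to its product bond order, and O9-H1 has covered 65% of the way to its product bond order. On the side of H4, C7-H4 has covered 16% of the way to its product bond order, and C4-H4 has covered 20% of the way to its product bond order. Along the path C4-H4 and C7-H4 change together, and along the path O1-H1 and O9-H1 change together. Along the path C4-O1 changes before C7-H4. Across all of them, the several forming and breaking bonds have made 46% of their change in bond order on average at the transition state, with a synchronicity of 0.70 at the transition state. The blind forecast that the transition state would be central holds: this is a central transition state.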